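I start where the forecaster started. The forecaster thought at once of dinitrogen leaving a diazo carbon while a neighbouring carbon shifts across. Let me lay the atoms out for myself before I go on with that reasoning.

The reactant is `COC(=O)O[C@@H:9](C)[C:3](=O)[CH:4]=[N+:6]=[N-:2]`. C4 is the diazo carbon; it carries a hydrogen and N6, and N6 carries N2. C3 is the carbonyl carbon next to it. C9 is the stereocentre on the other side of C3, with a methyl group and the oxygen of a methyl carbonate on it. The products are `COC(=O)O[C@@H:9](C)[CH:4]=[C:3]=O` and `[N:6]#[N:2]`. I read the changes off the drawings. C4-N6 breaks. C9-C3 breaks. C9-C4 forms. C9 ends up on C4, and C3 keeps its oxygen as the middle carbon of the cumulated unit.

Now the forecaster's chain of thought. The forecaster reasoned that nitrogen loss would run in front and the migration would trail. It reasoned that the departing dinitrogen should be close to a free molecule at the top of the climb, so the bond from the diazo carbon to nitrogen should be strongly stretched there. The forecaster pictured C9 as bridging between its old and its new partner, so the old bond to the carbonyl carbon was expected to be stretched only a little. On the energy, the forecaster argued that conjugation with the carbonyl group steadies the diazo carbon, so that nitrogen would need thermal activation to leave. The forecaster thought that the carbonate oxygen on C9 would make that carbon a reluctant migrating group, which should push the barrier up somewhat. On the position of the saddle point, the forecaster reasoned that the release of dinitrogen would make the step give off energy, and it concluded that the saddle point would nonetheless be central.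

That is the forecast. I go to the calculation, one item at a time, geometry at the start.

I take the nitrogen bond. The optimised reactant has C4-N6 measuring 1.31 Å at the reactant end of the path. At the saddle point I find C4-N6 measuring 2.10 Å at the transition state. For this stretch, the forecast of 1.92 Å for C4-N6 is 0.18 Å shorter than the calculated value.

Next the old bond of the migrating carbon. It begins with C9-C3 measuring 1.54 Å at the reactant end of the path. The saddle point shows C9-C3 measuring 1.64 Å at the transition state. The forecast of 1.66 Å for C9-C3 is 0.02 Å longer than the calculated value and counts as a hit.

What about the new bond? In the computed saddle-point structure, C9-C3 at the transition state, 1.64 Å, is shorter than C9-C4, 2.23 Å. The path ends with C9-C4 measuring 1.51 Å at the product end of the path.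

Lengths alone do not tell me how much bonding is left. I need bond orders, and a convention for them: the charges are IAO charges and the bond orders are of Wiberg's kind, in the IAO basis, at B3LYP-D3(BJ)/def2-SVP. At the saddle point, the bond order of C4-N6 at the transition state, 0.26, is smaller than that of C9-C3, 0.73. The new contact carries a C9-C4 bond order of 0.17 at the transition state. The departing pair of nitrogens has an N6-N2 bond order of 2.90.

How far has each bond come? C4-N6 stands at 81% of its change in bond order. C9-C3 stands at 22% of its change in bond order, and C9-C4 stands at 17% of its change in bond order. As for the sequence, along the path C9-C3 lags behind C4-N6, and along the path C9-C4 lags behind C4-N6. Along the path the bonds change in one stage. The spread among the bonds is expressed by a synchronicity of 0.49 at the transition state.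

Where does that leave the saddle point as a whole? The three forming and breaking bonds have made 40% of their change in bond order on average at the transition state. Regarding its place on the path, the blind forecast that the transition state would be central does not hold: the transition state is early.

Now the energies. The convention comes in here: energies are given in electronic energy at ωB97M-V/def2-TZVP//B3LYP-D3(BJ)/def2-SVP in the gas phase, unless something else is named, and a barrier is counted from the minimum at the reactant end of the path. From end to end the step has a reaction energy of -37.2 kcal/mol in electronic energy between the minima at the two ends of the path at ωB97M-V/def2-TZVP//B3LYP-D3(BJ)/def2-SVP in the gas phase. How high is the climb? The calculation finds a 35.0 kcal/mol barrier in electronic energy above the minimum at the reactant end of the path at ωB97M-V/def2-TZVP//B3LYP-D3(BJ)/def2-SVP in the gas phase. On that height, the blind forecast of 29.0 kcal/mol for the barrier in electronic energy above the minimum at the reactant end of the path at ωB97M-V/def2-TZVP//B3LYP-D3(BJ)/def2-SVP in the gas phase lies 6.0 kcal/mol under the calculated value.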